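`[N-:9]=[N+:6]=[O:8].Fc1cc(F)cc(C[C:3]#[CH:1])c1`

Notes to self, reading the drawing first: C1 is the alkyne end that carries a hydrogen, C3 is the alkyne carbon that carries a methylene group, and that methylene is attached to a benzene ring with two fluorine atoms, each meta to it; the full step is `[N-:9]=[N+:6]=[O:8].Fc1cc(F)cc(C[C:3]#[CH:1])c1>>Fc1cc(F)cc(C[c:3]2[n:9][n:6][o:8][cH:1]2)c1`.

The step drawn here, read from left to right, is a 1,3-dipolar cycloaddition of nitrous oxide to an alkyne.

Nitrous oxide is an open chain of three atoms with N6 in the middle, double bonds from N6 to both ends, a formal positive charge on N6, a formal negative charge on N9 and no formal charge on O8. The other partner is a terminal alkyne with C1-C3 as its triple bond. The product has a five-membered ring of two carbons, two nitrogens and one oxygen, drawn with no formal charges, and the fluorinated benzene ring is attached to it through the methylene. Two bonds are new on the product side: O8-C1, which puts the oxygen on the hydrogen-bearing carbon, and N9-C3, which puts the terminal nitrogen on the carbon with the methylene. No bond is gone. O8-N6 drops to a single bond, and C1-C3, triple in the alkyne, is a ring bond in the product.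

Only the level of the energy changes: the geometries are those of B3LYP-D3(BJ)/def2-SVP; all energies are electronic energies in the gas phase; reaction energies are differences between the separate, relaxed molecules of the two sides. From B3LYP/def2-SVP to B3LYP-D3(BJ)/def2-SVP this step's reaction energy goes from -40.4 kcal/mol to -44.7 kcal/mol: a shift of -4.3 kcal/mol. Among the 56 steps counted for this class, the median shift is -5.3 kcal/mol and eight of ten fall between -6.6 kcal/mol and -4.1 kcal/mol; this step is among those counted and lies inside that span. As to a further step of the class, the reaction energy at B3LYP-D3(BJ)/def2-SVP is estimated as the one at B3LYP/def2-SVP less 5.3 kcal/mol, give or take 1.3 kcal/mol, that span's farthest reach from its median; the margin tells how well the one level can stand in for the other in this class, not how accurate either is. On this step: -40.4 kcal/mol less 5.3 kcal/mol gives -45.7 kcal/mol, where B3LYP-D3(BJ)/def2-SVP gives -44.7 kcal/mol; the difference, 1.0 kcal/mol, is inside the margin.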